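The question is which bonds change between the labelled atoms of this step, how far its barrier differs between two kinds of calculation on one set of geometries, and what is to be allowed on a next step of its class. The step `COC[C:8](=[O:7])/[CH:4]=[CH:9]\[O:6][C:2](C)=O>>COC/[C:8]([O:7][C:2](C)=O)=[CH:4]/[CH:9]=[O:6]` starts from a molecule with a methoxymethyl group on the carbonyl carbon C8 and an acetyl group on O6. C8 carries O7 as its carbonyl oxygen and is joined to C4. C4 and C9 are the two alkene carbons, each with one hydrogen, and the C4-C9 double bond is drawn with C8 and O6 cis. O6 links C9 to the acyl carbon C2, which bears a methyl group and a carbonyl oxygen of its own. As drawn, from left to right, this step is a 1,5-shift of an acyl group between the two oxygens of an enol ester of a 1,3-dicarbonyl compound. At the acyl carbon, O7-C2 is the new bond and O6-C2 breaks. Along the chain between the two oxygens, O7-C8 drops to a single bond, C8-C4 rises to a double bond, C4-C9 drops to a single bond and C9-O6 rises to a double bond. The methyl group and carbonyl oxygen on C2 keep their bonds, and the methoxymethyl group stays on C8. The product is an enol acetate at C8, with the acetyl group on O7, joined to an aldehyde at C9 whose carbonyl oxygen is O6; its C8-C4 double bond is drawn with O7 and C9 cis. The geometries come from B3LYP-D3(BJ)/def2-SVP; the barriers, electronic energies in the gas phase, count from the reactant at its lowest located minimum. From B3LYP-D3(BJ)/def2-SVP to B3LYP-D3(BJ)/def2-TZVP this step's barrier goes from 14.2 kcal/mol to 14.2 kcal/mol: by 0.0 kcal/mol. The 208 steps of its class computed alike show -0.1 kcal/mol in the median for that change, eight of ten between -0.5 kcal/mol and +0.7 kcal/mol: this step lies inside that span. The class's median move, -0.1 kcal/mol, is small: what counts on a next step of this class computed alike is the allowance: the barrier at B3LYP-D3(BJ)/def2-SVP with the median added came within 0.8 kcal/mol of the barrier at B3LYP-D3(BJ)/def2-TZVP in eight of ten or more of these steps. This step's own sum, 14.1 kcal/mol, misses its barrier at B3LYP-D3(BJ)/def2-TZVP by 0.1 kcal/mol: within the allowance; with nothing added the two barriers lie 0.0 kcal/mol apart; this step is itself among the 208 steps counted.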